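A ring of six atoms carries every bond change in this reaction, and the drawing shows which atoms they are: `O=[C:7]=[NH:6].C#[C:3][CH:8](C=C)[NH2:9]>>C#[C:3][C:7](=O)[NH2:6].[H]/[N:9]=[CH:8]/C=C`. Go round it: C7, C3, C8, N9, H9, N6, and back to C7. In `[NH:6]=[C:7]=O`, C7 stands in the middle, double-bonded to oxygen on one side and to N6 on the other. N6 carries one hydrogen. In `C#[C:3][CH:8]([NH2:9])C=C`, C8 holds the amine nitrogen N9, a vinyl group, one hydrogen and the alkyne carbon C3, and N9 carries two hydrogens, one of them H9.

On the right stand the amide `C#[C:3][C:7]([NH2:6])=O` and the imine `[H]/[N:9]=[CH:8]/C=C`. C3 has left C8 and sits on C7, so the alkyne unit has changed partner. H9 has left N9 and sits on N6, which now carries two hydrogens. N9 keeps its other hydrogen, and C8 keeps its vinyl group. C7-C3 and N6-H9 are the new bonds; C3-C8 and H9-N9 are lost. C8-N9 rises to a double bond, and C7-N6 drops to a single bond.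

Three things are open. How high is the pass between the two sides? Where on the way does the transition state lie? And do the bonds that form and break change together, or one after the other?

Barriers are counted from the complex of the two partners; unless something else is named they are given in electronic energy, in the gas phase, at B3LYP-D3(BJ)/def2-SVP. By bond order is meant the Wiberg bond order in the IAO basis.

The four bonds to watch are the two that form, C7-C3 and N6-H9, and the two that break, C3-C8 and H9-N9. In the calculation, 1% into the stretch of the path in which the bonds change, the electronic energy at B3LYP-D3(BJ)/def2-SVP in the gas phase stands at 21.3 kcal/mol above the complex of the two partners; C7-C3 is 2.36 Å long (bond order 0.07), N6-H9 is 1.93 Å long (0.05), C3-C8 is 1.50 Å long (0.98), H9-N9 is 1.02 Å long (0.87).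

Now go to the top of the pass and read the same four bonds there. The transition state comes at 56% of the stretch of the path in which the bonds change. At that spot, 56% into the stretch of the path in which the bonds change, the electronic energy at B3LYP-D3(BJ)/def2-SVP in the gas phase stands at 49.5 kcal/mol above the complex of the two partners; C7-C3 is 1.67 Å long (bond order 0.68), N6-H9 is 1.71 Å long (0.17), C3-C8 is 1.86 Å long (0.53), H9-N9 is 1.06 Å long (0.73). Which of the new bonds has come further there? At the transition state, C7-C3 is further along than N6-H9. And of the two that break? At the transition state, C3-C8 is further along than H9-N9. Judged by how far the bond changes have come, the transition state is early. How high is that top? Its barrier comes out as a 49.5 kcal/mol barrier in electronic energy above the complex of the two partners at B3LYP-D3(BJ)/def2-SVP in the gas phase. Beside it stands a 57.3 kcal/mol barrier in electronic energy above the complex of the two partners at ωB97M-V/def2-TZVP//B3LYP-D3(BJ)/def2-SVP in the gas phase.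

Now the sequence, with C7-C3 as the bond to compare against. Along the path C7-C3 changes before N6-H9, and along the path C7-C3 changes before H9-N9. Along the path C3-C8 lags behind C7-C3. Next comes H9, passing from N9 to N6. Along the path H9-N9 and N6-H9 change together. In figures, C7-C3 reaches half of its change at 42% of the stretch of the path in which the bonds change, and C3-C8 reaches half of its change at 57% of that stretch. For H9, H9-N9 reaches half of its change at 79% of that stretch, and N6-H9 reaches half of its change at 80% of that stretch. Does the path break into parts? The path has a single stage.

Now look at the far side of the pass, where the same four bonds are read again. On the computed path, 99% into the stretch of the path in which the bonds change, the electronic energy at B3LYP-D3(BJ)/def2-SVP in the gas phase stands at 19.8 kcal/mol above the complex of the two partners; C7-C3 is 1.48 Å long (bond order 0.97), N6-H9 is 1.05 Å long (0.76), C3-C8 is 2.32 Å long (0.09), H9-N9 is 1.67 Å long (0.14). At 99% of that stretch the path is not yet at its end: the energy there lies 20.1 kcal/mol above the minimum at the product end of the path. The reaction comes out with a -0.3 kcal/mol reaction energy in electronic energy between the minima at the two ends of the path at B3LYP-D3(BJ)/def2-SVP in the gas phase. On the same geometries ωB97M-V/def2-TZVP gives this step a reaction energy of +3.8 kcal/mol. Whether the step is uphill or downhill therefore depends on the level.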